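The ring in which the bonds change runs through six atoms of the reaction as drawn: `COC(=O)C[N+:2]([B-:5](Cl)(Cl)[CH2:6][CH:3]=[CH2:9])=[CH2:7]>>COC(=O)C[N:2]([B:5](Cl)Cl)[CH2:7][CH2:9][CH:3]=[CH2:6]`. Going round it, we meet C7, N2, B5, C6, C3 and C9, and the ring closes between C9 and C7.

C9-C7 forms and C6-B5 breaks. C3-C6 rises to a double bond, C9-C3 drops to a single bond, and N2-C7 drops to a single bond. N2 carries a formal plus charge and B5 a formal minus charge in the reactant, and the product is drawn with neither. In the calculation, the saddle point holds the six reacting atoms in a chair.

As drawn, from left to right, this step is a transfer of the allyl group from boron to the imine carbon within the adduct of an allylborane with an imine, over a ring of six, giving an aminoborane.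

How high is the climb over this saddle point, and what happens to its number when the kind of energy or the level is changed?

Unless something else is named, barriers are counted from the reactant at its lowest located minimum and given in electronic energy, in the gas phase, at ωB97M-V/def2-TZVP//B3LYP-D3(BJ)/def2-SVP. On that count the calculation finds a 6.4 kcal/mol barrier above the reactant at its lowest located minimum, in electronic energy at ωB97M-V/def2-TZVP//B3LYP-D3(BJ)/def2-SVP in the gas phase.

What does the zero-point energy make of it? The climb now stands as a 6.8 kcal/mol barrier above the reactant at its lowest located minimum, in electronic energy with zero-point energy at ωB97M-V/def2-TZVP//B3LYP-D3(BJ)/def2-SVP in the gas phase.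

And the enthalpy? Here the step has a 6.0 kcal/mol barrier above the reactant at its lowest located minimum, in enthalpy at ωB97M-V/def2-TZVP//B3LYP-D3(BJ)/def2-SVP in the gas phase.

What of the free energy? The harmonic treatment gives an 8.1 kcal/mol barrier above the reactant at its lowest located minimum, in free energy (harmonic, 1 atm) at ωB97M-V/def2-TZVP//B3LYP-D3(BJ)/def2-SVP in the gas phase. Beside it, the barrier, counted from the reactant at its lowest located minimum, rises by 1.7 kcal/mol when free energy (harmonic, 1 atm) takes the place of electronic energy at B3LYP-D3(BJ)/def2-SVP in the gas phase.

How do the low modes enter? With their own treatment, the saddle point comes out with a 7.7 kcal/mol barrier above the reactant at its lowest located minimum, in free energy (low modes after Grimme, 1 atm) at ωB97M-V/def2-TZVP//B3LYP-D3(BJ)/def2-SVP in the gas phase.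

Which reference state goes with these free energies? The standard state of a free energy is the agreed reference for each species, a fixed pressure for a gas and a fixed concentration for a dissolved species. Referred to concentration, the harmonic treatment gives an 8.1 kcal/mol barrier above the reactant at its lowest located minimum, in free energy (harmonic, 1 M) at ωB97M-V/def2-TZVP//B3LYP-D3(BJ)/def2-SVP in the gas phase. The treatment of the low modes, on that same reference, gives a 7.7 kcal/mol barrier above the reactant at its lowest located minimum, in free energy (low modes after Grimme, 1 M) at ωB97M-V/def2-TZVP//B3LYP-D3(BJ)/def2-SVP in the gas phase.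

What happens when the geometries stay and the level alone is changed? One set of structures, the saddle point and the minima on both sides as optimised at B3LYP-D3(BJ)/def2-SVP, gives a barrier in electronic energy above the reactant at its lowest located minimum in the gas phase of 3.5 kcal/mol at B3LYP-D3(BJ)/def2-SVP, 5.2 kcal/mol at B3LYP-D3(BJ)/def2-TZVP, 4.4 kcal/mol at ωB97X-D/def2-SVP and 6.4 kcal/mol at ωB97M-V/def2-TZVP.

Take the basis set next, with the functional kept: set against B3LYP-D3(BJ)/def2-SVP, B3LYP-D3(BJ)/def2-TZVP//B3LYP-D3(BJ)/def2-SVP raises the barrier, counted from the reactant at its lowest located minimum, by 1.7 kcal/mol; both barriers are in electronic energy in the gas phase. Then take the functional, with the basis set kept: set against B3LYP-D3(BJ)/def2-SVP, ωB97X-D/def2-SVP//B3LYP-D3(BJ)/def2-SVP moves the barrier, counted from the reactant at its lowest located minimum, by 0.9 kcal/mol: the two values count as about the same; both barriers are in electronic energy in the gas phase.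

Where does the step lead? The path ends in `[CH2:6]=[CH:3][CH2:9][CH2:7][N:2](CC(=O)OC)[B:5](Cl)Cl`, with C3-C6 as its terminal double bond.

The step has a -22.9 kcal/mol reaction energy between the minima at the two ends of the path, in electronic energy at B3LYP-D3(BJ)/def2-SVP in the gas phase.

It also has a -22.9 kcal/mol reaction energy between the minima at the two ends of the path, in electronic energy at ωB97M-V/def2-TZVP//B3LYP-D3(BJ)/def2-SVP in the gas phase.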